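Start with the drawing, `C/[C:3]([CH3:1])=[C:4](\c1ccc(Br)cc1)[CH:2]=[O:7]>>C[C:3](=[CH2:1])/[C:4](c1ccc(Br)cc1)=[CH:2]\[OH:7]`: two methyl groups sit on C3, and one of them is C1, which carries H1 among its three hydrogens. C3 is joined by a double bond to C4, and C4 carries a para-bromophenyl group and the aldehyde carbon C2, whose oxygen is O7. The step drawn here, read from left to right, is a [1,5] sigmatropic shift of hydrogen from a methyl group, cis to the carbonyl group, to the oxygen of an enone or enal, giving a dienol.

The molecule on the left, `C[C:3]([CH3:1])=[C:4]([CH:2]=[O:7])c1ccc(Br)cc1`, is an enal with no hydrogen on either C3 or C4, and the only hydrogen on C2 is the aldehyde hydrogen. The molecule on the right, `[CH2:1]=[C:3](C)/[C:4](=[CH:2]\[OH:7])c1ccc(Br)cc1`, is a dienol. In it, O7 is a hydroxyl oxygen bonded to C2 and the former H1, and C2 carries one hydrogen. C1 is a methylene end with two hydrogens, and C3 carries C1, C4 and a methyl group.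

The new bond on the product side is H1-O7, and the bond that is gone is H1-C1: H1 passes from C1 to O7. Along the chain from C1 to O7, C1-C3 rises to a double bond, C3-C4 drops to a single bond, C4-C2 rises to a double bond, and C2-O7 drops to a single bond.

Each reaction energy is taken between the reactant and the product, each at its lowest located minimum; the geometries come from B3LYP-D3(BJ)/def2-SVP and stay the same at both levels; the comparison is of electronic energies in the gas phase. At M06-2X/def2-TZVP this step's reaction energy is 5.0 kcal/mol; at ωB97M-V/def2-TZVP it is 6.8 kcal/mol; that is a shift of +1.8 kcal/mol. Among the 153 steps counted for this class, the median shift is +1.8 kcal/mol, with eight of ten between +1.5 kcal/mol and +2.0 kcal/mol; this step, one of those counted, lies inside that span. With a further step of this class in hand, its reaction energy at M06-2X/def2-TZVP plus 1.8 kcal/mol stands for the one at ωB97M-V/def2-TZVP, with a margin of 0.3 kcal/mol, that span's farthest reach from its median; the margin is on the shift between the two levels alone, not on how accurate either level is. On this step 5.0 kcal/mol plus 1.8 kcal/mol gives 6.8 kcal/mol, which is the value computed at ωB97M-V/def2-TZVP to the tenth.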